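A: The forecaster saw the structures, the two bonds that change, the level and the medium, and it saw no number of the calculation. It had this reaction in front of it: `C1CCC(OC(=O)C2=C(NC(=C(C(OC3CCCCC3)=O)C2c2[c:4](nc(CC)[nH]2)[Cl:1])C)C)CC1.C(C[NH2:3])C>>[NH2+:3](CCC)[c:4]1nc([nH]c1C1C(=C(C)NC(=C1C(=O)OC1CCCCC1)C)C(=O)OC1CCCCC1)CC.[Cl-:1]`

B: What kind of step is that?

A: As drawn, the step is an attack of a neutral amine on a heteroaryl carbon that carries chlorine. The substrate has a five-membered ring with two nitrogens, and an ethyl group stands on the carbon between them. Its neighbour is a six-membered ring with one nitrogen and two cyclohexyl ester groups. Cl1 stands on C4, and N3 belongs to the propylamine. C4-N3 forms and C4-Cl1 breaks.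

B: What did the forecaster make of the substrate?

A: The forecaster reasoned that the ring would be a poor partner, since its pyrrole-like nitrogen would push density into it. The forecaster judged that the two ester groups could give the ring no help by conjugation, since their ring would be attached through a saturated carbon.

B: And the gas phase?

A: The forecaster argued that two neutral species would have to develop separated charges in the gas phase. The forecaster thought that attraction within the forming ion pair might give some relief. It concluded that the barrier would be a large electronic cost.

B: What did it picture at the saddle point?

A: The forecaster expected N3 to be close to bonding with C4, somewhat beyond a finished bond to an aromatic carbon. It expected C4-Cl1 to be substantially stretched, since departure of chloride should relieve the excess density on the ring.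

B: Now the calculation. What stands behind its numbers?

A: Both energies and geometries are those of the neural network potential OrbMol v2. Values are gas-phase free energy (298 K, 1 atm, Grimme's treatment of low modes), measured from the two partners' complex.

B: How do the two sides of the step compare?

A: The calculation arrives at a reaction energy that comes to -13.4 kcal/mol between the path's two minima, the products staying together as an ion pair.

B: And the climb?

A: The climb comes out as a barrier of 45.5 kcal/mol. The blind guess of 46.0 kcal/mol for the barrier proved 0.5 kcal/mol too high. A single conformer and arrangement of the partners was followed, and a lower one may exist.

B: Then the bonds. What do the numbers on them mean?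

A: GFN2-xTB provided both the charges and the Wiberg bond orders.

B: Take C4-N3.

A: The product side has C4-N3 measuring 1.45 Å in the path's last minimum. The saddle point shows C4-N3 of length 1.83 Å at the transition state, with a C4-N3 bond order of 0.45. The forecast of 1.65 Å for C4-N3 turned out 0.18 Å too short.

B: And C4-Cl1?

A: The reactant side has C4-Cl1 at 1.72 Å in the path's first minimum. The saddle point shows C4-Cl1 measuring 1.99 Å at the saddle point, with a C4-Cl1 bond order of 0.68. The guess of 2.35 Å for C4-Cl1 came out 0.36 Å too long. The potential imitates ωB97M-V/def2-TZVPD. One shift fitted to DFT on steps of this kind lowered the energy of the saddle point by three tenths of a kcal/mol.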